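The five-membered ring of `O=[S:9]1(=O)[CH2:5][CH:7]=[CH:8][C@H:6]1F` has the sulfur S9, with its two oxygens, bonded to both C5 and C6. C5 is a plain methylene end, and C6 carries the fluorine. Next to them sit C7 and C8, joined by the ring's double bond. Both C5-S9 and C6-S9 break. C5-C7 rises to a double bond, C8-C6 rises to a double bond, and C7-C8 drops to a single bond. What leaves is `O=S=O`, and what stays behind is the diene `C=C/C=C/F`.

The forecaster reasoned that the fluorine on C6 would ease the ring opening. It reasoned that the fluorine lone pairs would help with the partial positive character building at C6. The forecaster thought that inductive withdrawal would also weaken C6-S9. The barrier should therefore come in under that of the ring without fluorine. For the whole reaction, the forecaster reasoned that two strong carbon-sulfur bonds would be traded for one extra carbon-carbon pi bond and a very stable sulfur dioxide. Conjugation in the diene should help, yet that trade should still leave the products uphill in electronic energy.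

For the numbers here, barriers are counted from the reactant at its lowest located minimum; unless something else is named they are given in electronic energy, in the gas phase, at ωB97M-V/def2-TZVP//B3LYP-D3(BJ)/def2-SVP. The calculation gives a barrier of 29.2 kcal/mol in electronic energy above the reactant at its lowest located minimum at ωB97M-V/def2-TZVP//B3LYP-D3(BJ)/def2-SVP in the gas phase. As to that height, the blind forecast of 31.0 kcal/mol for the barrier in electronic energy above the reactant at its lowest located minimum at ωB97M-V/def2-TZVP//B3LYP-D3(BJ)/def2-SVP in the gas phase lies 1.8 kcal/mol over the calculated value and counts as a hit. For the step as a whole, the computed balance is a reaction energy in electronic energy between the separate, relaxed molecules of the two sides at ωB97M-V/def2-TZVP//B3LYP-D3(BJ)/def2-SVP in the gas phase that comes to 11.2 kcal/mol. The blind forecast of 7.0 kcal/mol for the reaction energy in electronic energy between the separate, relaxed molecules of the two sides at ωB97M-V/def2-TZVP//B3LYP-D3(BJ)/def2-SVP in the gas phase lies 4.2 kcal/mol under the calculated value.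

Where does the count begin? The minimum at the reactant end of the path is a starting point of its own, and from it the climb is a barrier of 29.2 kcal/mol in electronic energy above the minimum at the reactant end of the path at ωB97M-V/def2-TZVP//B3LYP-D3(BJ)/def2-SVP in the gas phase.

Now keep the geometries and change the method. The barrier in electronic energy above the reactant at its lowest located minimum in the gas phase, always with the saddle point and the minima on both sides as optimised at B3LYP-D3(BJ)/def2-SVP, comes to 14.8 kcal/mol at B3LYP-D3(BJ)/def2-SVP, 17.8 kcal/mol at B3LYP/6-31G(d), 18.2 kcal/mol at B3LYP-D3(BJ)/6-31G(d), 24.3 kcal/mol at ωB97X-D/6-311+G(d,p) and 29.2 kcal/mol at ωB97M-V/def2-TZVP. Taking the geometry's own level as the reference, in electronic energy in the gas phase, the change from B3LYP-D3(BJ)/def2-SVP to B3LYP/6-31G(d)//B3LYP-D3(BJ)/def2-SVP raises the barrier, counted from the reactant at its lowest located minimum, by 3.1 kcal/mol. Next to that, in electronic energy in the gas phase, the change from B3LYP-D3(BJ)/def2-SVP to B3LYP-D3(BJ)/6-31G(d)//B3LYP-D3(BJ)/def2-SVP raises the barrier, counted from the reactant at its lowest located minimum, by 3.4 kcal/mol. The third comparison is this one: in electronic energy in the gas phase, the change from B3LYP-D3(BJ)/def2-SVP to ωB97X-D/6-311+G(d,p)//B3LYP-D3(BJ)/def2-SVP raises the barrier, counted from the reactant at its lowest located minimum, by 9.6 kcal/mol.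

The solvent models come last. Going from the gas phase to a conductor-like polarizable continuum model of acetonitrile at B3LYP-D3(BJ)/def2-SVP, in electronic energy, raises the barrier, counted from the reactant at its lowest located minimum, by 1.3 kcal/mol. On the second model, going from the gas phase to the SMD (solvation model based on density) continuum model of acetonitrile at B3LYP-D3(BJ)/def2-SVP, in electronic energy, raises the barrier, counted from the reactant at its lowest located minimum, by 1.4 kcal/mol. For the other solvent, going from the gas phase to a conductor-like polarizable continuum model of toluene at B3LYP-D3(BJ)/def2-SVP, in electronic energy, moves the barrier, counted from the reactant at its lowest located minimum, by 0.8 kcal/mol, which counts as about the same. Its second model completes the set: going from the gas phase to the SMD (solvation model based on density) continuum model of toluene at B3LYP-D3(BJ)/def2-SVP, in electronic energy, moves the barrier, counted from the reactant at its lowest located minimum, by 0.7 kcal/mol, which counts as about the same.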